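`C[C@@H:3]1[CH:5]=[C:8](OC(F)(F)F)[O:1]1`

Bonds to be made and broken: what happens to O1-C3, O1-C8, C5-C3 and C8-C5 in `C[C@@H:3]1[CH:5]=[C:8](OC(F)(F)F)[O:1]1>>C/[CH:3]=[CH:5]/[C:8](OC(F)(F)F)=[O:1]`? As drawn, from left to right, this step is a four-electron ring opening of a 2H-oxete.

What do you have on the left? The reactant `C[C@@H:3]1[CH:5]=[C:8](OC(F)(F)F)[O:1]1` is a four-membered ring of O1, C3, C5 and C8, with a double bond between C5 and C8. Now look at what each ring carbon bears. C3 is a stereocentre with a methyl group and a hydrogen, C5 has one hydrogen, and C8 has a trifluoromethoxy group. And on the right? The product `C/[CH:3]=[CH:5]/[C:8](=[O:1])OC(F)(F)F` is an open chain. What happens to the ring? O1-C3 breaks, and this is the one bond that is lost outright. O1-C8 rises to a double bond, and O1 is then the carbonyl oxygen of an ester group at C8. C8-C5 drops to a single bond. C5-C3 rises to a double bond, and across it you see the methyl group on C3 and C8 on C5 drawn trans. What becomes of the stereocentre? C3 is now a doubly bonded carbon with no stereocentre in the drawing.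

Every structure stays as optimised in the gas phase; a solvent model changes the energy alone; the level is B3LYP-D3(BJ)/def2-SVP throughout, and the kind of energy is electronic; the zero of every barrier is the reactant at its lowest located minimum. For this step the calculation gives a barrier of 18.3 kcal/mol in the gas phase and of 15.9 kcal/mol in a conductor-like polarizable continuum model of acetonitrile; that makes a shift of -2.4 kcal/mol. Among the steps counted for the class, 318 in all, the median of the shifts is -1.7 kcal/mol, and -2.4 kcal/mol to -0.8 kcal/mol is the span of eight in ten; this step is one of the counted; it lies at the lower edge of that span. For a further step that belongs to this class, the barrier in the conductor-like model of acetonitrile is estimated as the one in the gas phase less 1.7 kcal/mol; that estimate has a margin of 0.9 kcal/mol, the farthest that the span runs from its median; the margin speaks of the shift alone and leaves open whether the continuum model is right; with 0.9 kcal/mol of margin on 1.7 kcal/mol, eight cases of ten share the sign of the shift, while its size runs from -2.4 kcal/mol to -0.8 kcal/mol. Taking this step as the case, 18.3 kcal/mol less 1.7 kcal/mol is 16.6 kcal/mol; in the conductor-like model of acetonitrile the calculation finds 15.9 kcal/mol, so that 0.7 kcal/mol lies between the two, inside the margin; with nothing taken off the gap would be 2.4 kcal/mol.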